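Let us begin with what the forecaster could see, and what it could not. It had the structures, the bonds that change, the level and the medium in front of it, and it had no number from the calculation. You start from the same place, so look at the step on the board: `C[S:7]Cc1ccco1.C[CH2:3][Cl:6]>>C[S@@+:7](Cc1ccco1)[CH2:3]C.[Cl-:6]`. The step drawn here, read from left to right, is a bimolecular alkylation of a sulfide by an alkyl halide to a sulfonium salt. Partner A is `C[S:7]Cc1ccco1`, which bears S7, and partner B is `C[CH2:3][Cl:6]`, which bears C3 and Cl6.

Read the drawing before anything else. S7 carries a methyl group and a methylene group, and that methylene leads on to a furan ring. C3 is the methylene carbon of the ethyl group, and it carries Cl6. S7-C3 forms and C3-Cl6 breaks. The sulfur starts neutral and ends as a cation, and the chlorine ends as an anion.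

What would you make of that, with only these drawings to go on? The forecaster reasoned that the sulfur lone pair would push chloride away from C3. It reasoned that chloride would be a poor leaving group from an unactivated primary carbon, and that sulfur would be only a moderate nucleophile. The forecaster thought that the polar medium would ease a transition state with separating charge, but that those two drawbacks would keep the barrier up. The forecaster guessed a figure for the barrier above the complex of the two partners.

And the geometry? The forecaster expected C3-Cl6 to be stretched considerably from its normal value, and S7-C3 should still be long at the transition state. The forecaster argued that the loss of chloride would be close to thermoneutral in the medium, and it concluded that the transition state would be central.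

Now you can open the calculation. The path runs in one stage. Start with the bond that breaks: the optimised structures have C3-Cl6 at 1.84 Å at the reactant end of the path and C3-Cl6 at 2.45 Å at the transition state. The forecast of 2.32 Å for C3-Cl6 is 0.13 Å shorter than the calculated value and counts as a hit.

Now turn to the forming bond. Here the optimised structures have S7-C3 at 1.83 Å at the product end of the path and S7-C3 at 2.52 Å at the transition state. The forecast of 2.40 Å for S7-C3 is 0.12 Å shorter than the calculated value and counts as a hit.

Lengths are one measure, and you also want a second one. A word on the convention for it: the charges are IAO charges and the bond orders are of Wiberg's kind, in the IAO basis. The calculation has S7-C3 with a bond order of 0.38 at the transition state and C3-Cl6 with a bond order of 0.39. How far along is each of them? S7-C3 stands at 40% of its change in bond order, and C3-Cl6 stands at 59% of its change in bond order. On average the two forming and breaking bonds stand at 49% of their change in bond order. And the position of the transition state? The blind forecast that the transition state would be central holds: this is a central transition state.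

Now the charges, atom by atom. The sulfur shows a charge of 0.04 e on S7 at the reactant end of the path and a charge of 0.25 e on S7 at the transition state. The chlorine shows a charge of -0.20 e on Cl6 at the reactant end of the path and a charge of -0.69 e on Cl6 at the transition state. Counted by whole partners, partner A has given up 0.30 e of charge at the transition state, and partner B has taken up 0.30 e of charge at the transition state.

That brings you to the energies. What follows is electronic energy at B3LYP-D3(BJ)/ma-def2-SVP (with p functions on hydrogen) in a conductor-like polarizable continuum model of acetonitrile wherever nothing else is named, with each barrier counted from the complex of the two partners; the geometries were optimised in that medium too. For the frontier orbitals of the two partners, the gap from the HOMO of partner A to the LUMO of partner B, 6.4 eV, is smaller than the gap from the HOMO of partner B to the LUMO of partner A, 7.8 eV. What does it cost to deform the two partners? The electronic distortion energy of partner B at B3LYP-D3(BJ)/ma-def2-SVP (with p functions on hydrogen) in a conductor-like polarizable continuum model of acetonitrile, 25.7 kcal/mol, is larger than that of partner A, 0.3 kcal/mol. Set against this stands an electronic interaction energy of -12.2 kcal/mol between the two distorted partners at the transition state at B3LYP-D3(BJ)/ma-def2-SVP (with p functions on hydrogen) in a conductor-like polarizable continuum model of acetonitrile. For the step as a whole, the calculation yields a reaction energy of -6.2 kcal/mol in electronic energy between the minima at the two ends of the path at B3LYP-D3(BJ)/ma-def2-SVP (with p functions on hydrogen) in a conductor-like polarizable continuum model of acetonitrile.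

How high is the climb, then? It comes out as an 18.4 kcal/mol barrier in electronic energy above the complex of the two partners at B3LYP-D3(BJ)/ma-def2-SVP (with p functions on hydrogen) in a conductor-like polarizable continuum model of acetonitrile. The blind forecast of 27.0 kcal/mol for the barrier in electronic energy above the complex of the two partners at B3LYP-D3(BJ)/ma-def2-SVP (with p functions on hydrogen) in a conductor-like polarizable continuum model of acetonitrile lies 8.6 kcal/mol over the calculated value. B3LYP-D3(BJ)/ma-def2-SVP puts this step's barrier too low: on the same geometries ωB97M-V/def2-TZVP gives 26.4 kcal/mol.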